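`CCOC(=O)[C:3]1=[C:9](c2ccccc2)[O:10][C:2](=[O:1])[C:7]1=[O:6]>>CCOC(=O)[C:3]([C:9](c1ccccc1)=[O:10])=[C:7]=[O:6].[C-:2]#[O+:1]`

`O=C(C(F)(F)F)[C:3]1=[C:9](c2ccccc2)[O:10][C:2](=[O:1])[C:7]1=[O:6]>>[O+:1]#[C-:2].O=C(C(F)(F)F)[C:3]([C:9](c1ccccc1)=[O:10])=[C:7]=[O:6]`

The pair shown is made of two reactions of a single class: from left to right as drawn, a loss of carbon monoxide from a furan-2,3-dione to an alpha-oxoketene each time.

Both reactions have a single molecule with a five-membered ring on the left-hand side and two separate molecules on the right-hand side. The ring on the left-hand side runs through C3, C9, O10, C2 and C7, with a phenyl group on C9, O1 as a carbonyl oxygen on C2, and O6 as a carbonyl oxygen on C7. On the right-hand side stand carbon monoxide, made up of C2 and O1, and an open-chain alpha-oxoketene that holds the other atoms, with C3 joined to C7 and to C9.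

The drawn changes are the same for the ethoxycarbonyl member and the trifluoroacetyl member. O10-C2 breaks and C2-C7 breaks, and the ring is gone on the right-hand side. C7-C3 rises to a double bond, and C3, C7 and O6 are the ketene unit. O10-C9 rises to a double bond, and C9 is a ketone carbon bearing the phenyl group. C3-C9 drops to a single bond. C2-O1, drawn double on the left-hand side, is a triple bond on the right-hand side.

The one group that is changed is the substituent on C3: an ethoxycarbonyl group in the ethoxycarbonyl member, a trifluoroacetyl group in the trifluoroacetyl member. It sits on C3 on both sides, and C3 is itself an atom whose bonds change. C3 is also next to C7, one end of the broken C2-C7 bond.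

Right-hand side less left-hand side, taken between the separate, relaxed molecules of the two sides: that is either member's reaction energy; which member has the lower, that is the more negative, reaction energy is said only for differences above 1.0 kcal/mol; reactants and products keep the structures optimised at B3LYP-D3(BJ)/def2-SVP, at whichever level their energy is computed; what is compared throughout is the electronic reaction energy in the gas phase. The reaction energies at M06-2X/def2-TZVP are 12.5 kcal/mol (the ethoxycarbonyl member) and 11.4 kcal/mol (the trifluoroacetyl member); the trifluoroacetyl member's reaction energy is the lower of the two, by 1.1 kcal/mol. The ethoxycarbonyl member's reaction energy at ωB97M-V/def2-TZVP amounts to 12.2 kcal/mol, the trifluoroacetyl member's to 11.0 kcal/mol; the difference comes to 1.2 kcal/mol, and the lower value belongs to the trifluoroacetyl member. The difference, the trifluoroacetyl member's reaction energy less the ethoxycarbonyl member's, is what a formal exchange would cost or give: the trifluoroacetyl member's reaction forwards together with the ethoxycarbonyl member's backwards. The ethoxycarbonyl member's reaction energy shifts by -0.3 kcal/mol between M06-2X/def2-TZVP and ωB97M-V/def2-TZVP; the trifluoroacetyl member's shifts by -0.4 kcal/mol; with its sign, the difference is -1.1 kcal/mol before and -1.2 kcal/mol after the change, 0.1 kcal/mol apart. For 345 pairs from 238 reactions of the class, 0.2 kcal/mol is the median size of a difference's change, 0.6 kcal/mol that of a reaction energy's shift; in eight pairs out of ten the change is 0.7 kcal/mol or less; ranking is possible at M06-2X/def2-TZVP for 197 pairs: at ωB97M-V/def2-TZVP the ranking comes out the same in 184, opposite in none, too close to call in 13; this pair is part of that count. For one more pair from the class, the difference at M06-2X/def2-TZVP serves as the estimate at ωB97M-V/def2-TZVP, to within 0.7 kcal/mol eight times out of ten; in 184 of the 197 ranked pairs the lower member stays the same; the 0.2 kcal/mol of a difference compares with 0.6 kcal/mol for a reaction energy on its own: at least double; the accuracy of either level is not what these counts test. This pair's own difference changes by 0.1 kcal/mol between the two settings, within the rule's 0.7 kcal/mol; and the trifluoroacetyl member keeps the lower reaction energy from M06-2X/def2-TZVP to ωB97M-V/def2-TZVP.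

How often such an estimate holds was counted on some computed cases of the class; for further cases it may hold less often.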